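Which bonds have to be made and which broken, and between which atoms? Take the reaction as drawn: `C[C:3](=[CH2:8])[C:5](C=O)=[N+:4]=[N-:6]>>C[C:3]1=[C:5](C=O)[N:4]=[N:6][CH2:8]1`. As drawn, from left to right, this step is a 1,5-electrocyclisation of a vinyldiazo compound to a 3H-pyrazole. You make one bond, C8-N6, and no bond is broken outright. What is the reactant? C5 carries the formyl group and the diazo unit, with the formal plus charge on N4 and the formal minus charge on the terminal N6. C5 is also bonded to C3, which bears a methyl group and the methylene end C8. And the product? It is a neutral five-membered ring of C3, C5, N4, N6 and C8. C3-C5 rises to a double bond, and C8-C3 and C5-N4 each drop to a single bond. In the ring, N4 and N6 share a double bond, and C8, a methylene, links N6 to C3. A reaction energy is the difference between the reactant and the product, each at its lowest located minimum; both levels are run on one set of geometries, from B3LYP-D3(BJ)/def2-SVP; the energies are electronic, in the gas phase. The reaction energy of this step is -5.6 kcal/mol at M06-2X/def2-TZVP, -9.9 kcal/mol at ωB97M-V/def2-TZVP: the reaction energy shifts by -4.3 kcal/mol. In this class, with 99 steps counted, the shift has a median of -3.8 kcal/mol, eight of ten from -4.5 kcal/mol to -3.5 kcal/mol; this step, one of those counted, lies inside that span. Given a further step of the class, its reaction energy at M06-2X/def2-TZVP less 3.8 kcal/mol stands for the one at ωB97M-V/def2-TZVP, with a margin of 0.7 kcal/mol (how far that span reaches from its median); such a margin covers the move from one level to the other and says nothing of the error left at the second. Worked on this step, -5.6 kcal/mol less 3.8 kcal/mol makes -9.4 kcal/mol, against -9.9 kcal/mol at ωB97M-V/def2-TZVP; the two values lie 0.5 kcal/mol apart, inside the margin; if the 3.8 kcal/mol is left out, the gap comes to 4.3 kcal/mol.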